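In `C[C:7]#[N+:8][CH-:6]/[C:9](C)=[C:3](/c1cccnc1)[CH3:5]>>C/[CH:7]=[N:8]/[CH:6]=[C:9](/C)[C:3](c1cccnc1)=[CH2:5]`, the bond to be made is H5-C7 and the bond to be broken is H5-C5. The step drawn here, read from left to right, is a [1,6] shift of hydrogen from a methyl group, cis to the dipole on the far carbon of the vinyl group, to the nitrile carbon of a C-vinyl nitrile ylide, giving a 2-azatriene. The reactant carries a formal positive charge on N8 and a formal negative charge on C6. C7 bears a methyl group and is triply bonded to N8, and N8 is singly bonded to C6, a carbon with one hydrogen. C6 is attached to C9, which bears a methyl group and is double bonded to C3. C3 bears a pyridine ring, joined through a ring carbon beta to the ring nitrogen, and a methyl group whose carbon is C5 and which holds H5. The atoms between the two ends of the shift are C3, C9, C6 and N8, in that order. In the neutral product, C5-C3 rises to a double bond, C9-C6 rises to a double bond and C3-C9 drops to a single bond. C5 is now a terminal methylene carbon, and C7 bears the former H5 and its methyl group and is double bonded to N8. Electronic energies in the gas phase, barriers from the reactant at its lowest located minimum; both levels on geometries from B3LYP-D3(BJ)/def2-SVP. This step's barrier is 11.5 kcal/mol at B3LYP-D3(BJ)/def2-SVP and 13.9 kcal/mol at ωB97M-V/def2-TZVP: it moves by +2.4 kcal/mol. Computed alike, 166 steps of its class show a median move of +2.8 kcal/mol; eight of ten of those steps lie between +2.0 kcal/mol and +3.6 kcal/mol: this step lies inside that span. What carries over to a next step computed alike is the barrier at B3LYP-D3(BJ)/def2-SVP plus the class's median, with an allowance of 0.8 kcal/mol, as an estimate of the barrier at ωB97M-V/def2-TZVP: of the steps counted, eight of ten or more bear that out. With nothing added this step's barriers at B3LYP-D3(BJ)/def2-SVP and at ωB97M-V/def2-TZVP lie 2.4 kcal/mol apart; after the median is added the sum, 14.3 kcal/mol, stands 0.4 kcal/mol away, within the allowance. The 166 steps counted include this step.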